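Start with what the forecaster could see, and what it could not: it had the structures, the bonds that change, the level and the medium, and it had no number from the calculation. You have the same view here: `C[N+:6](C)(C)[N-:4][C:9](=[O:2])[c:3]1cccc(C(F)(F)F)c1>>C[N:6](C)C.FC(F)(F)c1ccc[c:3]([N:4]=[C:9]=[O:2])c1`. The step drawn here, read from left to right, is a Curtius-type rearrangement of an N-acyl aminimide, the carbon group passing from the acyl carbon to nitrogen as the tertiary amine leaves.

Read the left side with me. N4 carries the formal negative charge. It is bonded to C9 of the carbonyl group and to N6, which carries the formal positive charge and three methyl groups. C3 is a ring carbon bonded to C9, and the ring bears a trifluoromethyl group. The right side shows the free tertiary amine and, apart from it, C3 bonded to N4, with C9 doubly bonded to N4 and to O2. As drawn, C3-N4 forms while C3-C9 and N4-N6 break.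

What could you say from that alone? The forecaster reasoned that N4-N6 was a weak, polarised bond and that the neutral amine would be a very good leaving group. It expected the loss of the amine and the shift of the aryl group to happen in one transition state, with the ring bridging C9 and N4. The forecaster argued that the trifluoromethyl group would reduce the electron density at C3 and make the bridging somewhat less favourable. It reasoned that thermal rearrangements of this family need elevated temperatures. From that the forecaster inferred a figure for the barrier. The forecaster expected N4-N6 to be considerably elongated but still joined at the saddle point, since loss of the amine would drive the migration. It expected C3-C9 to be stretched as well, and it guessed a length for each of the two bonds. The forecaster concluded that the transition state would be central.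

Now you can turn to the calculation, and to the two stretched bonds. For C3-C9, the path opens with a C3-C9 distance of 1.51 Å at the reactant end of the path, and the saddle point has a C3-C9 distance of 1.66 Å at the transition state. The forecast of 1.80 Å for C3-C9 came out 0.14 Å too long, which counts as a hit. For N4-N6, the path opens with an N4-N6 distance of 1.46 Å at the reactant end of the path, and the saddle point has an N4-N6 distance of 2.17 Å at the transition state. The forecast of 1.95 Å for N4-N6 came out 0.22 Å too short. The new bond C3-N4 shows a C3-N4 distance of 1.88 Å and a C3-N4 distance of 1.39 Å at the product end of the path.

So how high is the climb? The level is ωB97M-V/def2-TZVP//B3LYP-D3(BJ)/def2-SVP in the gas phase and the energies are given in electronic energy, unless something else is named; a barrier is counted from the minimum at the reactant end of the path. The barrier in electronic energy above the minimum at the reactant end of the path in the gas phase, always with the saddle point and the minima on both sides as optimised at B3LYP-D3(BJ)/def2-SVP, comes to 36.5 kcal/mol at B3LYP-D3(BJ)/def2-SVP, 34.8 kcal/mol at B3LYP-D3(BJ)/6-31G(d), 41.9 kcal/mol at M06-2X/6-31G(d), 37.1 kcal/mol at PBE0-D3(BJ)/def2-TZVP and 40.1 kcal/mol at ωB97M-V/def2-TZVP. The blind forecast of 34.0 kcal/mol for the barrier in electronic energy above the minimum at the reactant end of the path at ωB97M-V/def2-TZVP//B3LYP-D3(BJ)/def2-SVP in the gas phase came out 6.1 kcal/mol too low. And the two ends of the path? The calculation has a -21.9 kcal/mol reaction energy in electronic energy between the minima at the two ends of the path at ωB97M-V/def2-TZVP//B3LYP-D3(BJ)/def2-SVP in the gas phase.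

Now for the last question, the look of the transition state. The bond orders are of Wiberg's kind, in the IAO basis and the charges are IAO charges, at B3LYP-D3(BJ)/def2-SVP. The optimised saddle point has an N4-N6 bond order of 0.26 at the transition state, a C3-C9 bond order of 0.60 and a C3-N4 bond order of 0.39. The other two bonds at C9 stand at a C9-N4 bond order of 1.64 and a C9-O2 bond order of 1.67.

Which atoms carry the charge? Take the leaving nitrogen: the path opens with N6 with a charge of 0.17 e at the reactant end of the path, and the saddle point has N6 with a charge of -0.11 e at the transition state. Its neighbour shows N4 with a charge of -0.47 e at the reactant end of the path and N4 with a charge of -0.32 e at the transition state.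

What does the motion across the saddle look like? The calculation has a single imaginary frequency of 552i cm-1. N4-N6 makes up 47% of the stretching of the three forming and breaking bonds in the imaginary mode, and C3-N4 makes up 43% of the stretching of the three forming and breaking bonds in the imaginary mode. C3-C9 makes up 10% of the stretching of the three forming and breaking bonds in the imaginary mode.

How far has each bond come? N4-N6 has made 73% of its change in bond order at the transition state, while C3-N4 has made 36% of its change in bond order. C3-C9 has made 39% of its change in bond order, and the three forming and breaking bonds have made 49% of their change in bond order on average. The blind forecast that the transition state would be central holds: the transition state is central.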